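`C[C:5]#[N+:9][S-:4].CC[C:1]#[C:2]C(=O)OC`

Two bonds have to be made here. C5-C1 forms between the nitrile carbon of one partner and one alkyne carbon of the other, and S4-C2 forms between the end sulfur of the first partner and the second alkyne carbon. No bond is lost outright as drawn. C5-N9 is drawn as a triple bond in the starting material and as a ring bond in the product, and C1-C2 likewise goes from the triple bond of the alkyne to a ring bond.

The whole change is written `C[C:5]#[N+:9][S-:4].CC[C:1]#[C:2]C(=O)OC>>CC[c:1]1[c:5](C)[n:9][s:4][c:2]1C(=O)OC`.

The first partner, `C[C:5]#[N+:9][S-:4]`, is acetonitrile sulfide. Its three reacting atoms stand in a row: C5, then N9, then S4. A methyl group sits on C5, N9 carries a formal positive charge and S4 a formal negative charge, and the molecule as a whole is neutral.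

The second partner, `CC[C:1]#[C:2]C(=O)OC`, is an internal alkyne with a group on each end. C1 carries an ethyl group. C2 carries a methyl ester, attached through its carbonyl carbon. Neither alkyne carbon has a hydrogen on it.

The product, `CC[c:1]1[c:5](C)[n:9][s:4][c:2]1C(=O)OC`, is an isothiazole: a five-membered ring of one sulfur, one nitrogen and three carbons. Going round the ring from sulfur, the atoms are S4, N9, C5, C1 and C2, and C2 closes back onto S4. Every group stays on the atom that brought it. The methyl group is on C5, next to N9. The ethyl group is on C1, the middle carbon of the three. The methyl ester is on C2, next to S4. All three ring carbons carry a group, and the ring has no hydrogen of its own.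

For this reaction's class there is a card, counted over 39 reactions that we computed ourselves; as drawn, each is a 1,3-dipolar cycloaddition of a nitrile sulfide to an alkyne, and each has a path that joins its two ends; all of them pair a nitrile sulfide with an internal alkyne, and vary in the group on the nitrile sulfide's carbon and in the group on the beta carbon of the alkynoate. The level is ωB97M-V/def2-TZVP//B3LYP-D3(BJ)/def2-SVP in the gas phase, the energies are electronic, and a barrier counts from the separated molecules. Eight of ten barriers of the card lie between 2.6 kcal/mol and 9.3 kcal/mol; the median is 5.6 kcal/mol. With each member left out in turn, the median of the others misses its barrier by 2.5 kcal/mol on the mean and comes within two kcal/mol for 44% of them. This reaction's own estimate, made without it, is 5.5 kcal/mol. The barrier from the calculation itself is 12.0 kcal/mol. This barrier lies over the upper end of the span in which eight of ten of the card's barriers lie. At 6.5 kcal/mol too low, the estimate's miss is larger than the card's mean error of 2.5 kcal/mol. At the saddle point, C5-C1 measures 2.30 Å to 2.51 Å in eight of ten of the card's reactions, 2.42 Å by the card's estimate and 2.31 Å in the calculation; S4-C2 measures 2.61 Å to 2.88 Å in eight of ten of the card's reactions, 2.70 Å by the card's estimate and 2.77 Å in the calculation. As judged by how far its bonds have changed, the saddle point is early.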